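`O=[N+]([O-])c1cccc([C:6]#[N+:9][O-:1])c1.C[C:8](F)=[CH2:7]>>C[C@:8]1(F)[O:1][N:9]=[C:6](c2cccc([N+](=O)[O-])c2)[CH2:7]1`

`Fc1ccc([C:6]#[N+:9][O-:1])cc1.C[C:8](F)=[CH2:7]>>C[C@:8]1(F)[O:1][N:9]=[C:6](c2ccc(F)cc2)[CH2:7]1`

The pair shown is made of two reactions of a single class: from left to right as drawn, a 1,3-dipolar cycloaddition of a nitrile oxide to an alkene each time.

The 3-nitrophenyl member and the 4-fluorophenyl member have one alkene in common on the left-hand side: C7 is a methylene carbon double-bonded to C8, and C8 bears a fluorine atom and a methyl group. The partner of this alkene in each member is an aryl nitrile oxide, in which C6 is triply bonded to N9, and N9, with a formal positive charge, is bonded to O1, with a formal negative charge. The right-hand side of each member is one molecule, built around a five-membered ring of O1, N9, C6, C7 and C8. Two bonds of that ring are absent on the left-hand side: C6-C7 and O1-C8 are new. C7-C8 drops to a single bond, C6-N9 is a double bond on the right-hand side, and the formal charges on N9 and O1 are gone. The one group changed is the aryl group, which sits directly on C6, an atom whose bonds change, on both sides of each reaction. In the 3-nitrophenyl member it carries a nitro group meta to the ring carbon bonded to C6; in the 4-fluorophenyl member it carries a fluorine atom para to that ring carbon. Each of these two substituents stands further off from the atoms whose bonds change, on the left-hand side and on the right-hand side alike.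

At neither level is a structure relaxed again: reactants and products stand as optimised at B3LYP-D3(BJ)/def2-SVP; a reaction energy is, for both members, the difference between the separate, relaxed molecules of the two sides, left-hand side subtracted from right-hand side; reaction energies are ranked with their signs, the more negative being the lower, and not ranked at 1.0 kcal/mol or less apart; gas phase and electronic energy are common to the four reaction energies.

At B3LYP/def2-SVP, -46.4 kcal/mol is computed as the reaction energy of the 3-nitrophenyl member, -45.0 kcal/mol as that of the 4-fluorophenyl member, so that the 3-nitrophenyl member lies 1.4 kcal/mol lower.

The reaction energies at B3LYP-D3(BJ)/def2-SVP are -52.4 kcal/mol (the 3-nitrophenyl member) and -51.0 kcal/mol (the 4-fluorophenyl member): the 3-nitrophenyl member is lower in reaction energy by 1.4 kcal/mol.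

On paper, the 4-fluorophenyl member's reaction forwards and the 3-nitrophenyl member's backwards add up to an exchange, whose energy is the 4-fluorophenyl member's reaction energy less the 3-nitrophenyl member's.

Putting B3LYP-D3(BJ)/def2-SVP in place of B3LYP/def2-SVP shifts the 3-nitrophenyl member's reaction energy by -6.0 kcal/mol and the 4-fluorophenyl member's by -6.0 kcal/mol: the difference stays at +1.4 kcal/mol, the same to the tenth.

For 865 pairs from 961 reactions of the class, a pair's difference changes by a median of 0.6 kcal/mol, against 7.4 kcal/mol for a reaction energy alone, both as sizes; in eight pairs out of ten the change is 1.3 kcal/mol or less; of 597 pairs with a lower member at B3LYP/def2-SVP, that member is still the lower at B3LYP-D3(BJ)/def2-SVP in 528, the other one in 8, and the call is too close in 61; this pair is part of that count.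

If a further pair from the class is to be judged, carry the difference at B3LYP/def2-SVP over unchanged; eight times out of ten the difference at B3LYP-D3(BJ)/def2-SVP lies within 1.3 kcal/mol of that; of the 597 ranked pairs the ranking survives in 528; single reaction energies are shifted at least twice as much, 7.4 kcal/mol against 0.6 kcal/mol in the median; the counts compare one setting with the other and give no verdict on either level.

The rule holds exactly here: the difference is the same to the tenth at both settings; the 3-nitrophenyl member stays the lower member, at B3LYP/def2-SVP and at B3LYP-D3(BJ)/def2-SVP.

How often such an estimate holds was counted on some computed cases of the class; for further cases it may hold less often.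

The reaction energies are better taken from ωB97M-V/def2-TZVP, which on the same geometries gives -59.6 kcal/mol for the 3-nitrophenyl member and -58.1 kcal/mol for the 4-fluorophenyl member.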